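In `O=[S@:6](c1ccc(Cl)cc1)[O:5][CH2:2][CH:4]=[CH2:1]>>O=[S@@:6](c1ccc(Cl)cc1)([CH2:1][CH:4]=[CH2:2])=[O:5]` one bond has to be made, C1-S6, and one has to be broken, C2-O5. As drawn, from left to right, this step is a [2,3] rearrangement of an allyl sulfinate to an allyl sulfone. In the reactant, O5 links S6 to C2, and C4 carries the double bond to C1. In the product, S6 holds C1 directly and O5 stands on S6 alone. Read from the drawing, C1-C4 drops to a single bond, C4-C2 rises to a double bond, and O5-S6 rises to a double bond. The chlorophenyl group stays on S6 on both sides. At the saddle point the reacting atoms form a ring of five atoms.

The saddle point and the minima on both sides were optimised at B3LYP-D3(BJ)/def2-SVP in the gas phase. Every other level in this discussion is a single point on those structures. Two questions are open. How high is the barrier at each level? Which sign does the reaction energy carry at each level?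

One convention comes first: what follows is electronic energy at B3LYP-D3(BJ)/def2-SVP in the gas phase wherever nothing else is named, with each barrier counted from the reactant at its lowest located minimum. The geometry's own level yields a barrier of 35.3 kcal/mol at B3LYP-D3(BJ)/def2-SVP in the gas phase, in electronic energy, above the reactant at its lowest located minimum. The single point that keeps the functional of that level and changes its basis set yields a barrier of 33.3 kcal/mol at B3LYP-D3(BJ)/6-31G(d)//B3LYP-D3(BJ)/def2-SVP in the gas phase, in electronic energy, above the reactant at its lowest located minimum. Two single points keep the basis set of the geometry's level and change the functional; the first comes to a barrier of 36.6 kcal/mol at PBE0-D3(BJ)/def2-SVP//B3LYP-D3(BJ)/def2-SVP in the gas phase, in electronic energy, above the reactant at its lowest located minimum. The second comes to a barrier of 41.7 kcal/mol at ωB97X-D/def2-SVP//B3LYP-D3(BJ)/def2-SVP in the gas phase, in electronic energy, above the reactant at its lowest located minimum. The remaining pair shares a basis set of its own, and here the calculation arrives at a barrier of 37.8 kcal/mol at M06-2X/def2-TZVP//B3LYP-D3(BJ)/def2-SVP in the gas phase, in electronic energy, above the reactant at its lowest located minimum. The partner in that pair brings a barrier of 36.5 kcal/mol at ωB97M-V/def2-TZVP//B3LYP-D3(BJ)/def2-SVP in the gas phase, in electronic energy, above the reactant at its lowest located minimum.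

Now the reaction energies, taken in the same order of levels. The geometry's own level yields a reaction energy of 2.4 kcal/mol at B3LYP-D3(BJ)/def2-SVP in the gas phase, in electronic energy, between the reactant and the product, each at its lowest located minimum. With the changed basis set the calculation arrives at a reaction energy of -1.7 kcal/mol at B3LYP-D3(BJ)/6-31G(d)//B3LYP-D3(BJ)/def2-SVP in the gas phase, in electronic energy, between the reactant and the product, each at its lowest located minimum. The two single points on the basis set of the geometry's level bring a reaction energy of -1.6 kcal/mol at PBE0-D3(BJ)/def2-SVP//B3LYP-D3(BJ)/def2-SVP in the gas phase, in electronic energy, between the reactant and the product, each at its lowest located minimum. The second of them brings a reaction energy of 0.3 kcal/mol at ωB97X-D/def2-SVP//B3LYP-D3(BJ)/def2-SVP in the gas phase, in electronic energy, between the reactant and the product, each at its lowest located minimum. The remaining pair opens with a reaction energy of -9.7 kcal/mol at M06-2X/def2-TZVP//B3LYP-D3(BJ)/def2-SVP in the gas phase, in electronic energy, between the reactant and the product, each at its lowest located minimum. It closes with a reaction energy of -11.8 kcal/mol at ωB97M-V/def2-TZVP//B3LYP-D3(BJ)/def2-SVP in the gas phase, in electronic energy, between the reactant and the product, each at its lowest located minimum.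

How far does each barrier lie from that of the geometry's own level? For the change of basis set, from B3LYP-D3(BJ)/def2-SVP to B3LYP-D3(BJ)/6-31G(d)//B3LYP-D3(BJ)/def2-SVP the barrier, counted from the reactant at its lowest located minimum, falls by 2.0 kcal/mol; both barriers are in electronic energy in the gas phase. For the two changes of functional, the account opens like this: from B3LYP-D3(BJ)/def2-SVP to PBE0-D3(BJ)/def2-SVP//B3LYP-D3(BJ)/def2-SVP the barrier, counted from the reactant at its lowest located minimum, rises by 1.3 kcal/mol; both barriers are in electronic energy in the gas phase. In the second case, from B3LYP-D3(BJ)/def2-SVP to ωB97X-D/def2-SVP//B3LYP-D3(BJ)/def2-SVP the barrier, counted from the reactant at its lowest located minimum, rises by 6.4 kcal/mol; both barriers are in electronic energy in the gas phase. For the remaining pair, from B3LYP-D3(BJ)/def2-SVP to M06-2X/def2-TZVP//B3LYP-D3(BJ)/def2-SVP the barrier, counted from the reactant at its lowest located minimum, rises by 2.5 kcal/mol; both barriers are in electronic energy in the gas phase. Its partner completes the account: from B3LYP-D3(BJ)/def2-SVP to ωB97M-V/def2-TZVP//B3LYP-D3(BJ)/def2-SVP the barrier, counted from the reactant at its lowest located minimum, rises by 1.2 kcal/mol; both barriers are in electronic energy in the gas phase.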